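What do the structures as drawn tell before any energy is asked for? The reactant `[H]/N=C1/[N:7](/[CH:3]=[N:5]/C)[CH2:1]1` holds a ring of three atoms: the methylene carbon C1, the nitrogen N7, and a carbon that bears an exocyclic imine group with its N-H bond. N7 also carries a chain outside the ring: the carbon C3, which has one hydrogen, joined by a double bond to N5, and N5 bears a methyl group. The product `[H]/N=C1/[N:7]=[CH:3][N:5](C)[CH2:1]1` is a ring of five atoms in which C1 is bonded to N5.

Which bonds must change to get from one to the other? C1-N5 forms and C1-N7 breaks. C3-N7 rises to a double bond, while N5-C3 drops to a single bond. The methyl group stays on N5 and the exocyclic imine group is drawn the same on both sides. At the saddle point the reacting atoms C1, N7, C3 and N5 form a ring of four atoms.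

What has to be fixed before a barrier means anything? The convention comes next: the level is B3LYP-D3(BJ)/def2-SVP in the gas phase and the energies are given in electronic energy, unless something else is named; a barrier is counted from the minimum at the reactant end of the path. The saddle point and the minima on both sides of it were optimised at that level alone, and each other level is a single point on those structures.

How high is the climb, and what does each level say of it? For this migration of C1, keeping the structures of the saddle point and of the minima on both sides as B3LYP-D3(BJ)/def2-SVP gave them, the barrier in electronic energy above the minimum at the reactant end of the path in the gas phase is 38.0 kcal/mol at B3LYP-D3(BJ)/def2-SVP, 47.8 kcal/mol at M06-2X/def2-TZVP and 43.7 kcal/mol at ωB97M-V/def2-TZVP.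

What do the same levels give for the energy between the two end minima? The geometry's own level yields a reaction energy in electronic energy between the minima at the two ends of the path at B3LYP-D3(BJ)/def2-SVP in the gas phase that comes to -39.5 kcal/mol. The next single point yields a reaction energy in electronic energy between the minima at the two ends of the path at M06-2X/def2-TZVP//B3LYP-D3(BJ)/def2-SVP in the gas phase that comes to -36.8 kcal/mol. From the remaining one comes a reaction energy in electronic energy between the minima at the two ends of the path at ωB97M-V/def2-TZVP//B3LYP-D3(BJ)/def2-SVP in the gas phase that comes to -39.4 kcal/mol.

By how much does the barrier differ from that of the geometry's own level? For the one single point, in electronic energy in the gas phase, the change from B3LYP-D3(BJ)/def2-SVP to M06-2X/def2-TZVP//B3LYP-D3(BJ)/def2-SVP raises the barrier, counted from the minimum at the reactant end of the path, by 9.8 kcal/mol. For the other, in electronic energy in the gas phase, the change from B3LYP-D3(BJ)/def2-SVP to ωB97M-V/def2-TZVP//B3LYP-D3(BJ)/def2-SVP raises the barrier, counted from the minimum at the reactant end of the path, by 5.7 kcal/mol.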